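What does it take to get from the left side to the right side of `Clc1cccc(C[S:9][O:4][CH2:6][C:3]#[CH:5])c1>>Clc1cccc(C[S@:9]([CH:5]=[C:3]=[CH2:6])=[O:4])c1`, and what does the transition state look like?

The forecaster reasoned from the structures alone that a weak sulfur-oxygen single bond should turn into a much stronger sulfur-oxygen double bond. The forecaster concluded that the step should clearly release energy.

Now let us read the drawing slowly, atom by atom. On the left, S9 carries a benzyl group with a chlorine on its ring, and S9 is joined to O4. O4 is joined to the methylene carbon C6, C6 is joined to C3, and C3 is triply bonded to C5, the alkyne end with its one hydrogen. On the right, the benzyl group is still on S9 and O4 is still on S9, but S9 is now bonded to C5, and C5, C3 and C6 make up an allene. So C5-S9 forms and C6-O4 breaks. Along the chain, C3-C6 rises to a double bond and C5-C3 drops to a double bond, while O4-S9 rises to a double bond as well.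

As drawn, from left to right, this step is a [2,3]-sigmatropic rearrangement of a propargylic sulfenate to an allenyl sulfoxide.

Back to the forecast, then. The forecaster judged the benzyl group and its chlorine to be remote from the forming bond, mistakenly in the case of the benzyl group, which is bonded directly to S9. It thought the bare alkyne end C5 the easiest site for sulfur to reach. From these points the forecaster guessed a figure for the barrier. The forecaster reasoned that a step with such a driving force should have an early transition state. The forecaster pictured C5-S9 as still long at that point, and it expected C6-O4 to be only moderately stretched.

Now we can go to the calculation, one item at a time. The level is ωB97M-V/def2-TZVP//B3LYP-D3(BJ)/def2-SVP in the gas phase and the energies are given in free energy (low modes after Grimme, 1 atm), unless something else is named; a barrier is counted from the reactant at its lowest located minimum. Between the two sides the calculation has a reaction energy in free energy (low modes after Grimme, 1 atm) between the separate, relaxed molecules of the two sides at ωB97M-V/def2-TZVP//B3LYP-D3(BJ)/def2-SVP in the gas phase that comes to -5.3 kcal/mol. The climb itself comes out as a 22.9 kcal/mol barrier in free energy (low modes after Grimme, 1 atm) above the reactant at its lowest located minimum at ωB97M-V/def2-TZVP//B3LYP-D3(BJ)/def2-SVP in the gas phase. The blind forecast of 17.0 kcal/mol for the barrier in free energy (low modes after Grimme, 1 atm) above the reactant at its lowest located minimum at ωB97M-V/def2-TZVP//B3LYP-D3(BJ)/def2-SVP in the gas phase lies 5.9 kcal/mol under the calculated value.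

Next, the top of that climb. The saddle point of the step carries a single imaginary frequency of 357i cm-1, and the path has a single stage. Of the stretching of the two forming and breaking bonds in the imaginary mode, C6-O4 makes up 77%. There the reacting atoms form a ring of five atoms.

Take the forming bond at two places on the path: C5-S9 at 1.83 Å at the product end of the path, and C5-S9 at 2.35 Å at the transition state. The forecast of 2.45 Å for C5-S9 is 0.10 Å longer than the calculated value and counts as a hit. The breaking bond gets the same treatment: C6-O4 at 1.43 Å at the reactant end of the path, and C6-O4 at 1.86 Å at the transition state. The forecast of 1.95 Å for C6-O4 is 0.09 Å longer than the calculated value and counts as a hit.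

Lengths are one view, and electrons give another. By bond order is meant the Wiberg bond order in the IAO basis, by charge the IAO charge, at B3LYP-D3(BJ)/def2-SVP. Sulfur shows S9 with a charge of 0.34 e at the reactant end of the path, then S9 with a charge of 0.64 e at the transition state. Its oxygen neighbour shows O4 with a charge of -0.50 e at the reactant end of the path, then O4 with a charge of -0.63 e at the transition state. Along the chain the optimised structure has a C5-C3 bond order of 2.40, a C3-C6 bond order of 1.38 and an O4-S9 bond order of 1.13.

Finally, the two bonds that the drawing marks as made and broken. The saddle point has a C5-S9 bond order of 0.37 and a C6-O4 bond order of 0.51. Measured against both ends of the path, C5-S9 has made 45% of its change in bond order, and C6-O4 has made 47% of its change in bond order. At the transition state, C6-O4 and C5-S9 are about equally far along, with a synchronicity of 0.98 at the transition state. On average the two forming and breaking bonds stand at 46% of their change in bond order at the transition state. The blind forecast that the transition state would be early does not hold: the transition state is central.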